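On the left of `FC(F)(F)[C:7](=[NH:2])[O:6][CH2:5]/[CH:3]=[CH:8]/c1ccc(Br)cc1>>FC(F)(F)[C:7]([NH:2][C@H:8](c1ccc(Br)cc1)[CH:3]=[CH2:5])=[O:6]`, C7 carries a trifluoromethyl group, is double-bonded to N2 and is single-bonded to O6. O6 is bonded to the methylene carbon C5, C5 is joined to the alkene carbon C3, and the other alkene carbon, C8, bears a bromophenyl ring. The step drawn here, read from left to right, is a [3,3]-sigmatropic rearrangement of an allylic imidate to an amide (the Overman type). N2-C8 forms and O6-C5 breaks. C7-O6 rises to a double bond and N2-C7 drops to a single bond, while C5-C3 rises to a double bond and C3-C8 drops to a single bond. The reacting atoms form a ring of six atoms, a chair at the saddle point. In the product `[CH2:5]=[CH:3][C@H:8]([NH:2][C:7](=[O:6])C(F)(F)F)c1ccc(Br)cc1`, C8 carries N2, the bromophenyl ring and a hydrogen, and C3 is double-bonded to the terminal carbon C5.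

How high is the saddle point? How does its height depend on the kind of energy? From where is it counted, and where does the step end? For what comes now, energies are given in electronic energy at ωB97M-V/def2-TZVP//B3LYP-D3(BJ)/def2-SVP in the gas phase and a barrier is counted from the reactant at its lowest located minimum, unless something else is named. The reactant faces a 36.0 kcal/mol barrier in electronic energy above the reactant at its lowest located minimum at ωB97M-V/def2-TZVP//B3LYP-D3(BJ)/def2-SVP in the gas phase. With zero-point energy, the climb comes out as a 34.5 kcal/mol barrier in electronic energy with zero-point energy above the reactant at its lowest located minimum at ωB97M-V/def2-TZVP//B3LYP-D3(BJ)/def2-SVP in the gas phase. Enthalpy comes next, with a 34.1 kcal/mol barrier in enthalpy above the reactant at its lowest located minimum at ωB97M-V/def2-TZVP//B3LYP-D3(BJ)/def2-SVP in the gas phase. The free energy of activation is the free-energy difference between the saddle point and the reactant, the quantity that enters the rate constant of the step. The harmonic treatment gives a 36.1 kcal/mol barrier in free energy (harmonic, 1 atm) above the reactant at its lowest located minimum at ωB97M-V/def2-TZVP//B3LYP-D3(BJ)/def2-SVP in the gas phase. Treating the low modes after Grimme gives a 35.5 kcal/mol barrier in free energy (low modes after Grimme, 1 atm) above the reactant at its lowest located minimum at ωB97M-V/def2-TZVP//B3LYP-D3(BJ)/def2-SVP in the gas phase. The standard state is the last thing to vary, and the calculation then has a 36.1 kcal/mol barrier in free energy (harmonic, 1 M) above the reactant at its lowest located minimum at ωB97M-V/def2-TZVP//B3LYP-D3(BJ)/def2-SVP in the gas phase and a 35.5 kcal/mol barrier in free energy (low modes after Grimme, 1 M) above the reactant at its lowest located minimum at ωB97M-V/def2-TZVP//B3LYP-D3(BJ)/def2-SVP in the gas phase.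

The path has its own minimum at its reactant end, and this is a second starting point. Counted from there, the saddle point stands at a 36.1 kcal/mol barrier in electronic energy above the minimum at the reactant end of the path at ωB97M-V/def2-TZVP//B3LYP-D3(BJ)/def2-SVP in the gas phase.

The path has a -12.2 kcal/mol reaction energy in electronic energy between the minima at the two ends of the path at B3LYP-D3(BJ)/def2-SVP in the gas phase. The step has a -12.3 kcal/mol reaction energy in electronic energy between the minima at the two ends of the path at ωB97M-V/def2-TZVP//B3LYP-D3(BJ)/def2-SVP in the gas phase.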